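In the reaction as drawn, `CN(C)C(=O)[C@@]1(C)C[C@H:9]2[CH:1]=[N:6][C@@H:3]1[N:4]=[N:7]2>>CN(C)C(=O)[C@@]1(C)C[CH:9]=[CH:1][N:6]=[CH:3]1.[N:7]#[N:4]`, one quaternary ring carbon bears a dimethylamide group and a methyl group, and this carbon is bonded directly to the reacting atom C3. The amide is attached through its carbonyl carbon, and its nitrogen carries two methyl groups. C3 bears one hydrogen, as does C9, the other bridgehead carbon, and a methylene group stands next to C9 and links it to the quaternary carbon. C1 bears one hydrogen and is bonded to C9. A double bond joins C1 to N6, which carries no substituent and is bonded to C3. The remaining two reacting atoms, N4 and N7, also carry no substituent: a double bond joins them, N4 is bonded to C3, and N7 is bonded to C9. The reactant thus has three bridges of two atoms each between its two bridgehead carbons: one of carbon and nitrogen, one of two nitrogens, and one of the methylene and quaternary carbons. Any two of these bridges, with the bridgeheads, make up a six-membered ring. As drawn, from left to right, this step is a retro-Diels-Alder loss of dinitrogen from the bicyclic adduct of an azine and an alkene.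

Two bonds break in this step: C9-N7 and N4-C3. Their loss releases N4 and N7 as dinitrogen, `[N:7]#[N:4]`, in which N7-N4, drawn double in the reactant, is drawn triple. What remains of the bicyclic skeleton is one six-membered ring, `CN(C)C(=O)[C@@]1(C)C[CH:9]=[CH:1][N:6]=[CH:3]1`, made up of C9, C1, N6, C3, the quaternary carbon and the methylene carbon. Within that ring the bonds are redrawn. C9-C1 rises to a double bond. C3-N6 rises to a double bond. N6-C1 drops to a single bond. The four atoms C9, C1, N6 and C3 therefore form a chain of alternating double and single bonds in the product. Each of C9, C1 and C3 keeps its hydrogen. The quaternary carbon keeps its dimethylamide and methyl groups and stands between C3 and the methylene group, which remains bonded to C9.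

A bond's progress is the share made of its change in Wiberg bond order from end to end of the path; the energies, electronic, in the gas phase, at B3LYP-D3(BJ)/def2-SVP, count from the minimum at the reactant end of the path. The step has a barrier of 7.8 kcal/mol and a reaction energy of -33.9 kcal/mol. The saddle point in numbers: C9-N7 1.86 Å (bond order 0.56) and N4-C3 1.80 Å (bond order 0.59). There the two breaking bonds have come 39% of their way on the mean; in its class, 376 steps computed alike, the median is 39% and eight of ten lie between 36% and 42%: this step lies inside that span. Halved at the median of their reaction energies, -35.3 kcal/mol, these steps show a median of 38% at the saddle points of the more downhill half and of 39% in the other half: within a point of each other: in this class the two halves do not part; this step is of the less downhill half. Beside two other classes computed alike, from the most downhill on, each with its median reaction energy and the median of how far the bonds have come at its saddle points: this step's own class, 376 steps: -35.3 kcal/mol, 39%; 176 steps of the kind a 6 pi electrocyclic ring closure: -22.7 kcal/mol, 40%; 421 steps of the kind an azide-tetrazole ring closure: +1.0 kcal/mol, 36%. Eight of ten or more of the steps of this step's class keep within 3 points of its median; allow for as much on a next step of the class. At the more reliable ωB97M-V/def2-TZVP the median reaction energy for the azide-tetrazole ring closure would be about -5 kcal/mol in place of +1.0 kcal/mol, so over half of the steps counted for it are downhill, not uphill.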